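On seeing `[H]/N=[C:8](/C)[C:6](O)(/[C-:3]=[O+:9]/[H])N=C`, the forecaster thought of a carbon group shifting onto a neighbouring carbene centre. As drawn, C3 carries a formal negative charge and O9 a formal positive one. C6 next to it holds a hydroxyl group, an imine nitrogen and the imidoyl carbon C8. In the product `[H]/N=[C:8](C)\[C:3]([OH:9])=[C:6](\O)N=C` C8 sits on C3. C3-C8 forms, C6-C8 breaks, and the three carbons make up a ring of three atoms at the saddle point.

How high should the climb be? The forecaster reasoned that the hydroxyl group on C3 would feed electron density into the empty orbital of the carbene carbon, and that this should dull its appetite for the migrating group. It reasoned further that a carbon with an imine nitrogen could carry some of the bridging electron density in its own pi system, which should help. A carbon was still expected to move less willingly than a hydrogen would. The forecaster judged that the substituents on C6 would support the bridging arrangement. From these opposing influences it expected a barrier of middling height.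

What should the transition state look like? The forecaster reasoned that an alkene with two enol hydroxyl groups should lie well below a carbene in energy. It concluded that the saddle point would come early on the way. C6-C8 was expected to be stretched only moderately beyond its ordinary length, and C3-C8 was expected to be still long.

Now the geometry. The bond that breaks starts out, in the calculation, as C6-C8 measuring 1.57 Å at the reactant end of the path, and the new bond ends as C3-C8 measuring 1.50 Å at the product end of the path. At the saddle point the calculation gives C3-C8 measuring 1.97 Å at the transition state. On this distance, the forecast of 2.05 Å for C3-C8 is 0.08 Å longer than the calculated value and counts as a hit. The other side of the three-membered ring comes out as C6-C8 measuring 1.88 Å. On this distance, the forecast of 1.72 Å for C6-C8 is 0.16 Å shorter than the calculated value.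

Is this point a true saddle for the shift? The calculation finds a single imaginary frequency of 451i cm-1. In that motion, C3-C8 makes up 57% of the stretching of the two forming and breaking bonds in the imaginary mode, and C6-C8 makes up 43% of the stretching of the two forming and breaking bonds in the imaginary mode.

How high is the climb? One convention is needed here: what follows is electronic energy at ωB97M-V/def2-TZVP on geometries from B3LYP-D3(BJ)/def2-SVP in the gas phase wherever nothing else is named, with each barrier counted from the minimum at the reactant end of the path. The calculation gives a 15.7 kcal/mol barrier in electronic energy above the minimum at the reactant end of the path at ωB97M-V/def2-TZVP//B3LYP-D3(BJ)/def2-SVP in the gas phase. On the barrier, the blind forecast of 22.0 kcal/mol for the barrier in electronic energy above the minimum at the reactant end of the path at ωB97M-V/def2-TZVP//B3LYP-D3(BJ)/def2-SVP in the gas phase lies 6.3 kcal/mol over the calculated value. For the whole step the calculation gives a reaction energy of -44.9 kcal/mol in electronic energy between the minima at the two ends of the path at ωB97M-V/def2-TZVP//B3LYP-D3(BJ)/def2-SVP in the gas phase.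

How much of the bonding has changed at the top? A second convention comes in: bond orders are Wiberg bond orders in the IAO basis and charges are IAO charges, at B3LYP-D3(BJ)/def2-SVP. The calculation shows a bond order of 0.37 for C3-C8 at the transition state and a bond order of 0.48 for C6-C8. Counted as progress, C3-C8 has made 34% of its change in bond order, and C6-C8 has made 46% of its change in bond order. The two bonds that stay but alter their character show a bond order of 1.21 for C3-O9 and a bond order of 1.20 for C6-C3. As for the course of the path, along the path the bonds change in one stage, and the calculation gives a synchronicity of 0.84 at the transition state.

Where on the way does the saddle point stand? By the calculation, on average the two forming and breaking bonds stand at 40% of their change in bond order at the transition state. On its position, the blind forecast that the transition state would be early does not hold: the transition state is central.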